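`C/[C:6]([CH:3]=[CH2:2])=[CH:4]\N`

What does it do to a four-membered ring closure when the group on C6 is changed from methyl to amino and every other atom is left alone?

Start with what the structures show. The methyl member is `C/[C:6]([CH:3]=[CH2:2])=[CH:4]\N` and the amino member is `N/[CH:4]=[C:6](\N)[CH:3]=[CH2:2]`. In both, a chain of four carbons runs C2, C3, C6, C4, and C4 carries an amino group of its own. For the methyl member the whole step is `C/[C:6]([CH:3]=[CH2:2])=[CH:4]\N>>C[C:6]1=[CH:3][CH2:2][C@@H:4]1N`. C4-C2 forms and closes the ring of four atoms. C6-C4 drops to a single bond, C6-C3 rises to a double bond, and C3-C2 drops to a single bond. The varied group stands on C6. This atom takes no part in the new bond, but it is the direct neighbour of C4, one end of that bond, and it belongs to two of the bonds that change order.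

How high is the climb in each case, and how is it counted? For all energies below, the level is ωB97M-V/def2-TZVP//B3LYP-D3(BJ)/def2-SVP in the gas phase and the energies are given in electronic energy, unless something else is named; a barrier is counted from the minimum at the reactant end of the path. The calculation finds that from the methyl member to the amino member the barrier in electronic energy above the minimum at the reactant end of the path at ωB97M-V/def2-TZVP//B3LYP-D3(BJ)/def2-SVP in the gas phase goes down by 1.7 kcal/mol, from 35.9 kcal/mol to 34.2 kcal/mol.

Where along the path does the saddle point lie? According to the calculation, the transition state is central in both members.

Where does the step end in energy? The calculation finds that the reaction energy in electronic energy between the minima at the two ends of the path at ωB97M-V/def2-TZVP//B3LYP-D3(BJ)/def2-SVP in the gas phase for the methyl member, 8.5 kcal/mol, is higher than that for the amino member, 4.2 kcal/mol.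

What sits on the two atoms that join? A word on definitions is needed here: charges are IAO charges and bond orders are Wiberg bond orders in the IAO basis, at B3LYP-D3(BJ)/def2-SVP. C4 is the atom next to the changed group, and it is the one to ask about at once. By the calculation, the charge on C4 at the transition state of the methyl member, 0.00 e, is more positive than that at the transition state of the amino member, -0.05 e. C2 is the other end of the new bond, a methylene end two bonds away from C6. There the calculation finds that the charge on C2 at the transition state of the amino member, -0.32 e, is more positive than that at the transition state of the methyl member, -0.35 e.

Does the charge on C4 go along with the barrier in this pair?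

In this pair the lower barrier in electronic energy above the minimum at the reactant end of the path at ωB97M-V/def2-TZVP//B3LYP-D3(BJ)/def2-SVP in the gas phase goes with the more negative charge on C4 at the transition state.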